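`CS[C:4](=[S:6])[O:3][CH2:7][CH2:1]c1ncco1>>CS[C:4]([SH:6])=[O:3].c1coc([CH:1]=[CH2:7])n1`

`CS[C:4](=[S:6])[O:3][CH2:7][CH2:1]CC#N>>CS[C:4]([SH:6])=[O:3].N#CC[CH:1]=[CH2:7]`

Taken from left to right as drawn, the one reaction is a Chugaev elimination and so is the other.

The oxazol-2-yl member and the cyanomethyl member share one reacting frame. The left-hand side of each is a single xanthate ester: C4 carries a methylthio group, a double bond to S6 and a single bond to O3; O3 is joined to the methylene carbon C7, and C7 to C1, which bears H1. The right-hand side of each consists of two separate molecules. One is identical in both members: C4 is double-bonded to O3 and single-bonded to S6, and S6 carries the former H1. The other is an alkene with its double bond between C1 and C7. In both members, H1-S6 forms, while H1-C1 and C7-O3 break. C1-C7 rises to a double bond, O3-C4 rises to a double bond, and C4-S6 drops to a single bond. The one group that is changed stands directly on C1, an atom whose bonds change, on both sides. In the oxazol-2-yl member it is a five-membered ring, bonded to C1 through the ring carbon between its nitrogen and oxygen. In the cyanomethyl member it is a methylene carbon on C1 that bears the cyano group, which places the cyano group one atom away from C1.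

A reaction energy is, for both members, the difference between the separate, relaxed molecules of the two sides, left-hand side subtracted from right-hand side; structures are not part of the comparison: reactants and products are the gas-phase ones in both media; the reaction energies compared are electronic ones, from the single level B3LYP-D3(BJ)/def2-SVP; which member has the lower, that is the more negative, reaction energy is said only for differences above 1.0 kcal/mol.

In the gas phase the reaction energy of the oxazol-2-yl member is 12.8 kcal/mol and that of the cyanomethyl member 16.0 kcal/mol: the oxazol-2-yl member is lower in reaction energy by 3.2 kcal/mol.

For the reaction energy in a conductor-like polarizable continuum model of acetonitrile the calculation returns 11.9 kcal/mol for the oxazol-2-yl member and 15.6 kcal/mol for the cyanomethyl member, so that the oxazol-2-yl member lies 3.7 kcal/mol lower.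

The difference, the cyanomethyl member's reaction energy less the oxazol-2-yl member's, is itself a reaction energy: that of a formal exchange, the cyanomethyl member's reaction run forwards and the oxazol-2-yl member's run backwards.

The step from the gas phase to the conductor-like model of acetonitrile changes the reaction energy of the oxazol-2-yl member by -0.9 kcal/mol and that of the cyanomethyl member by -0.4 kcal/mol; that takes the difference from +3.2 kcal/mol to +3.7 kcal/mol: a change of 0.5 kcal/mol.

Within the class (75 counted pairs from 92 reactions), the median shift of a reaction energy is 0.9 kcal/mol in size, the median change of a difference 0.5 kcal/mol; eight in ten differences change by 1.0 kcal/mol or less; ranking is possible in the gas phase for 61 pairs: in the conductor-like model of acetonitrile the ranking comes out the same in 57, opposite in none, too close to call in 4; that count includes this pair.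

In the case of one more pair from this class, carry the difference in the gas phase over unchanged; eight times out of ten the difference in the conductor-like model of acetonitrile lies within 1.0 kcal/mol of that; the ranking is kept in 57 of 61 ranked pairs; the 0.5 kcal/mol of a difference compares with 0.9 kcal/mol for a reaction energy on its own: larger, though not double; the accuracy of the continuum model is not what these counts test.

Carried over unchanged, this pair's difference would be off by 0.5 kcal/mol, within the 1.0 kcal/mol allowed; the oxazol-2-yl member stays the lower member, in the gas phase and in the conductor-like model of acetonitrile.

How often such an estimate holds was counted on some computed cases of the class; for further cases it may hold less often.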